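I start at the reactant end of the path, with the two partners as drawn: `N#C[C:7]#[N+:1][O-:8].COC[C:4](C(C)(C)C)=[S:3]>>COC[C@:4]1(C(C)(C)C)[O:8][N:1]=[C:7](C#N)[S:3]1`. As drawn, from left to right, this step is a 1,3-dipolar cycloaddition of a nitrile oxide to a thiocarbonyl group.

I read the left partner, `N#C[C:7]#[N+:1][O-:8]`, atom by atom. C7 carries the cyano group and a triple bond to N1. N1 bears the formal plus charge and is joined to O8, which bears the formal minus charge. So C7, N1 and O8 form a chain of three atoms. Now the right partner, `COC[C:4](C(C)(C)C)=[S:3]`. C4 carries a methoxymethyl group, a tert-butyl group and a double bond to S3.

I turn to the other side, `COC[C@:4]1(C(C)(C)C)[O:8][N:1]=[C:7](C#N)[S:3]1`. Here C4 is joined to O8 and to S3. C7 is joined to S3 and doubly bonded to N1. The drawn ring has five members: C4, O8, N1, C7 and S3. I count two new bonds: C7-S3 forms and O8-C4 forms. S3-C4 drops to a single bond. C7-N1 is drawn triple on the left and double on the right. The cyano group stays on C7 on both sides. The formal charges on N1 and O8 are gone on the right.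

That is what the drawing gives me. For the rest I need numbers, and I fix my terms now. Unless something else is named, an energy here is an electronic energy at B3LYP-D3(BJ)/def2-SVP in the gas phase and a barrier is counted from the complex of the two partners. Charges are IAO charges and bond orders are Wiberg bond orders in the IAO basis.

Now I look at the two bonds that are to form, C7-S3 and O8-C4. Once 2% of the stretch of the path in which the bonds change lies behind, the electronic energy at B3LYP-D3(BJ)/def2-SVP in the gas phase has come to 4.7 kcal/mol above the complex of the two partners; C7-S3 measures 2.77 Å (bond order 0.06), O8-C4 measures 2.64 Å (0.06).

I move on along the path. Where does the transition state lie? The transition state lies at 27% of the stretch of the path in which the bonds change. How high does it stand? The climb comes out as a barrier of 7.6 kcal/mol at B3LYP-D3(BJ)/def2-SVP in the gas phase, in electronic energy, above the complex of the two partners. Beside it I set a barrier of 9.1 kcal/mol at ωB97M-V/def2-TZVP//B3LYP-D3(BJ)/def2-SVP in the gas phase, in electronic energy, above the complex of the two partners.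

How far have the two forming bonds come at that point? At the transition state the two forming bonds stand, on average, at 22% of their change in bond order; under 40% counts as early and over 60% as late, so it is early; the per cent of the stretch measures something else, the place on the way. I commit to that and go on. The path runs in one stage.

Next I look again at C7-S3 and O8-C4. Once 76% of the stretch of the path in which the bonds change lies behind, the electronic energy at B3LYP-D3(BJ)/def2-SVP in the gas phase has come to 12.5 kcal/mol below the complex of the two partners; C7-S3 measures 1.94 Å (bond order 0.87), O8-C4 measures 1.91 Å (0.62).

At 76% of that stretch the path is not yet at its end: the energy there lies 20.0 kcal/mol above the minimum at the product end of the path. The calculation gives a reaction energy of -32.5 kcal/mol at B3LYP-D3(BJ)/def2-SVP in the gas phase, in electronic energy, between the minima at the two ends of the path. For steps of this kind the more reliable ωB97M-V/def2-TZVP puts the reaction energy about 10 kcal/mol lower than B3LYP-D3(BJ)/def2-SVP does, which would make it about -42 kcal/mol for this step.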